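`CC[C:6]#[N+:1][S-:2].Fc1cc(F)cc([C:9]#[N:7])c1`

One group separates the two reactions: the substituent on C9, the carbon of the cyano group, is 3,5-difluorophenyl in one member and methoxymethyl in the other. The 3,5-difluorophenyl member is drawn as `CC[C:6]#[N+:1][S-:2].Fc1cc(F)cc([C:9]#[N:7])c1>>CC[c:6]1[n:1][s:2][c:9](-c2cc(F)cc(F)c2)[n:7]1`, and the methoxymethyl member as `CC[C:6]#[N+:1][S-:2].COC[C:9]#[N:7]>>CC[c:6]1[n:1][s:2][c:9](COC)[n:7]1`. The other molecule, `CC[C:6]#[N+:1][S-:2]`, is common to both and carries an ethyl group on C6. Two bonds form, S2-C9 and C6-N7. The varied group sits directly on C9, an atom that gains a bond, and one atom away from N7, which gains the other. The product of each reaction holds a five-membered ring.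

What does exchanging the group do to the barrier? At the transition state, how does S2-C9, the bond at the substituted carbon, stand in each member, and how does C6-N7, at the other end of the cyano group? Where does each step end?

The setting, unless another is named: electronic energy, ωB97M-V/def2-TZVP//B3LYP-D3(BJ)/def2-SVP, the gas phase, with a barrier measured from the separated molecules. In the calculation, going from the 3,5-difluorophenyl member to the methoxymethyl member lowers the barrier in electronic energy above the separated molecules at ωB97M-V/def2-TZVP//B3LYP-D3(BJ)/def2-SVP in the gas phase by 1.9 kcal/mol, from 5.7 kcal/mol to 3.8 kcal/mol.

Bond orders are Wiberg bond orders in the IAO basis, at B3LYP-D3(BJ)/def2-SVP. The bond at the substituted carbon is the place to begin: how does S2-C9 compare with C6-N7 in the 3,5-difluorophenyl member? S2-C9 and C6-N7 are about equally far along at the transition state of the 3,5-difluorophenyl member. The methoxymethyl member poses the same question. At the transition state of the methoxymethyl member, C6-N7 and S2-C9 are about equally far along. Lengths and shares of bond-order change can then be set across the two members. The two members are about the same in the C6-N7 distance, the S2-C9 distance, the share of its change in bond order that C6-N7 has made and the share of its change in bond order that S2-C9 has made, all at the transition state. And where on the path does each saddle point stand? The transition state is early in both members.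

For the end of the step, with `CCc1nsc(-c2cc(F)cc(F)c2)n1` and `CCc1nsc(COC)n1` as the products, the reaction energy in electronic energy between the separate, relaxed molecules of the two sides at ωB97M-V/def2-TZVP//B3LYP-D3(BJ)/def2-SVP in the gas phase for the 3,5-difluorophenyl member, -58.6 kcal/mol, and that for the methoxymethyl member, -57.8 kcal/mol, are about the same. A second pair of barriers stands beside these: the barrier in electronic energy above the separated molecules at B3LYP-D3(BJ)/def2-SVP in the gas phase for the 3,5-difluorophenyl member, 1.9 kcal/mol, is higher than that for the methoxymethyl member, 0.0 kcal/mol.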